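The bonds to be made and broken join labelled atoms in `O=Cc1cccc([C:2]#[N+:1][S-:8])c1.CO[CH:7]=[CH2:3]>>CO[C@H:7]1[C:2](c2cccc(C=O)c2)=[N:1][S:8][CH2:3]1`. As drawn, from left to right, this step is a 1,3-dipolar cycloaddition of a nitrile sulfide to an alkene.

What does the nitrile sulfide bring? Its reacting chain runs C2, N1, S8. C2 is triple-bonded to N1, N1 carries the formal positive charge, and S8, attached to N1, carries the formal negative charge. C2 is also attached to a benzene ring. That ring bears an aldehyde group meta to the position that holds C2, and the aldehyde group is drawn unchanged on both sides of the reaction.

What does the alkene bring? It is methyl vinyl ether, with a double bond between C7 and C3. C7 bears the methoxy group and one hydrogen. C3 is the methylene end, with two hydrogens and no other substituent.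

Which atoms become joined? C2 bonds to C7, the carbon with the methoxy group, and S8 bonds to C3, the methylene end. So two bonds form, C2-C7 and S8-C3, and neither of the old bonds breaks outright. C7-C3 drops to a single bond. C2-N1 is drawn triple on the left and double on the right.

What is new in the product? A neutral five-membered ring of C2, N1, S8, C3 and C7 has closed, with both formal charges gone. C2 now bears the aryl group and C7, and C7 is a stereocentre, drawn as one configuration, with its methoxy group and hydrogen.

Barriers from the separated molecules, in electronic energy, in the gas phase, on geometries optimised at B3LYP-D3(BJ)/def2-SVP.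

This step's barrier is 16.4 kcal/mol at B3LYP/def2-SVP and 7.4 kcal/mol at B3LYP-D3(BJ)/def2-SVP: it moves by -9.0 kcal/mol. For that change the class's median is -9.6 kcal/mol over 453 steps computed alike; eight of ten lie between -11.5 kcal/mol and -7.5 kcal/mol; this step lies inside that span. The barrier at B3LYP/def2-SVP with the class's median added came within 2.1 kcal/mol of the barrier at B3LYP-D3(BJ)/def2-SVP in eight of ten or more of these steps: allow for as much on a next step of the class. Held against this step: the sum, 6.8 kcal/mol, lies 0.6 kcal/mol from the barrier at B3LYP-D3(BJ)/def2-SVP, 7.4 kcal/mol: inside the allowance.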